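`C/[CH:5]=[C:2](/C)[CH:9]=[O:7]`

Let us start with the bonds. Two bonds have to be made here: C9-C5 forms, and C2-O7 forms. No bond is lost outright. We write the starting material as `C/[CH:5]=[C:2](/C)[CH:9]=[O:7]` and look at the chain of labelled atoms: C5 is doubly bonded to C2, C2 carries C9, and C9 is doubly bonded to O7. In the product, `C[CH:5]1[CH:9]2[O:7][C:2]21C`, C5 is attached to C9 and O7 is attached to C2. As drawn, C2-C5 drops to a single bond, and C9-O7 drops to a single bond as well. The whole change is `C/[CH:5]=[C:2](/C)[CH:9]=[O:7]>>C[CH:5]1[CH:9]2[O:7][C:2]21C`.

We read the product off the board. C5, C9 and C2 make a ring of three carbons. C9, O7 and C2 make a second ring of three atoms, with the oxygen in it. The two rings share the link between C9 and C2, so we end with a bicyclic skeleton, and the two methyl groups stay on C5 and C2. At the saddle point the reacting atoms C5, C2, C9 and O7 form a ring of four atoms.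

What do we want to know? How high is the barrier? Where on the path does the transition state lie? How many stages does the path have? And where do the two forming bonds stand at each end of the stretch in which they change?

Two conventions go on the board ahead of the numbers. For the bonding, charges are IAO charges and bond orders are Wiberg bond orders in the IAO basis. For the energies, what follows is electronic energy at B3LYP-D3(BJ)/def2-SVP in the gas phase wherever nothing else is named, with each barrier counted from the minimum at the reactant end of the path.

Now we walk the path from the reactant end, and we watch the two distances that have to close, C5 to C9 and O7 to C2. In the calculation, 2% into the stretch of the path in which the bonds change, the electronic energy at B3LYP-D3(BJ)/def2-SVP in the gas phase stands at 55.4 kcal/mol above the minimum at the reactant end of the path; C9-C5 is 2.09 Å long (bond order 0.11), C2-O7 is 2.18 Å long (0.09).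

Next we ask for the top. For this path, the transition state comes at 41% of the stretch of the path in which the bonds change. As to its character, judged by how far the bond changes have come, the transition state is central. The computed height of that top is a 92.6 kcal/mol barrier in electronic energy above the minimum at the reactant end of the path at B3LYP-D3(BJ)/def2-SVP in the gas phase. A single-point energy on the same geometries yields a 91.8 kcal/mol barrier in electronic energy above the minimum at the reactant end of the path at ωB97M-V/def2-TZVP//B3LYP-D3(BJ)/def2-SVP in the gas phase.

How far along does each forming bond reach the midpoint of its change? For the carbon-carbon bond, C9-C5 reaches half of its change at 35% of the stretch of the path in which the bonds change. For the carbon-oxygen bond, C2-O7 reaches half of its change at 41% of that stretch. On the number of stages, the path has a single stage.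

What remains is the product end. We look again at the same two contacts, now as edges of the two small rings, and at the energy that goes with them. There, 99% into the stretch of the path in which the bonds change, the electronic energy at B3LYP-D3(BJ)/def2-SVP in the gas phase stands at 63.3 kcal/mol above the minimum at the reactant end of the path; C9-C5 is 1.53 Å long (bond order 0.94), C2-O7 is 1.63 Å long (0.83).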